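In the azide `CC(C)[N:4]=[N+:8]=[N-:3]`, N4 carries an isopropyl group and is bonded to the central N8, which bears the formal positive charge; the terminal N3 bears the formal negative charge and has no substituent. In the alkene `N#C[C:7](C#N)=[CH2:2]`, C7 carries two cyano groups, and its double-bond partner C2 is a methylene end with two hydrogens. The reaction as drawn is `CC(C)[N:4]=[N+:8]=[N-:3].N#C[C:7](C#N)=[CH2:2]>>CC(C)[N:4]1[N:8]=[N:3][CH2:2][C:7]1(C#N)C#N`. The step drawn here, read from left to right, is a 1,3-dipolar cycloaddition of an azide to an alkene. Two bonds form, N4-C7 and N3-C2. The drawn pairing joins the substituted ends of both molecules: N4 goes to C7, and N3 goes to C2. The product `CC(C)[N:4]1[N:8]=[N:3][CH2:2][C:7]1(C#N)C#N` carries no formal charges and holds a five-membered ring. That ring runs from N4 through N8, N3, C2 and C7 back to N4. In it, N4-N8 drops to a single bond, and C7-C2 drops to a single bond. The isopropyl group stays on N4, which has three bonds in the product: to that group, to N8 and to C7. C7 stands between N4 and C2 and still bears both cyano groups, while C2 is a methylene group between C7 and N3. Neither the isopropyl group nor the two cyano groups hold a bond that is drawn as changing.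

The setting, unless another is named: electronic energy, B3LYP-D3(BJ)/def2-SVP, the gas phase, with a barrier measured from the complex of the two partners. By bond order is meant the Wiberg bond order in the IAO basis. The path runs in one stage. Where along the path does the transition state lie? The transition state is reached at 45% of the stretch of the path in which the bonds change. How far have the two forming bonds come there? The two forming bonds have made 39% of their change in bond order at the transition state, on average: by that measure (under 40% early, over 60% late) it is early; where it lies on the way, in per cent of the stretch, is another measure. The atoms to look at are N4 and C7, and N3 and C2. 45% into the stretch of the path in which the bonds change, the electronic energy at B3LYP-D3(BJ)/def2-SVP in the gas phase stands at 17.1 kcal/mol above the complex of the two partners; N4-C7 is 2.26 Å long (bond order 0.26), N3-C2 is 1.88 Å long (0.52). How high is the barrier up to this point? The calculation gives a 17.1 kcal/mol barrier at B3LYP-D3(BJ)/def2-SVP in the gas phase, in electronic energy, above the complex of the two partners. Beside it stands a 20.8 kcal/mol barrier at ωB97M-V/def2-TZVP//B3LYP-D3(BJ)/def2-SVP in the gas phase, in electronic energy, above the complex of the two partners.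

Then the same atoms again: N4 with C7, N3 with C2. 74% into the stretch of the path in which the bonds change, the electronic energy at B3LYP-D3(BJ)/def2-SVP in the gas phase stands at 9.2 kcal/mol above the complex of the two partners; N4-C7 is 1.96 Å long (bond order 0.57), N3-C2 is 1.54 Å long (0.90). From the point at 74% of that stretch the energy has 20.8 kcal/mol yet to fall to the minimum at the product end of the path. The step has a reaction energy of -11.6 kcal/mol at B3LYP-D3(BJ)/def2-SVP in the gas phase, in electronic energy, between the minima at the two ends of the path.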